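`O=[C:4](OCC)[CH:1]1[CH2:3][CH2:5][N:6](C(c2cc3c(C)cc(C)cc3n2C)=O)[CH2:2][CH2:7]1`

An ethyl ester on C1 and an indole-bearing amide on N6 sit at opposite ends of the ring in `O=[C:4](OCC)[CH:1]1[CH2:3][CH2:5][N:6](C(c2cc3c(C)cc(C)cc3n2C)=O)[CH2:2][CH2:7]1`. The ester is attached through its carbonyl carbon C4, and C1 also carries one hydrogen. The carbonyl on N6 leads to the indole at the carbon next to the indole nitrogen; that nitrogen carries a methyl group, and the benzene half of the indole carries two others. No bond forms or breaks: this is a piperidine ring moving out of its chair. The moving atoms run C7-C2-N6-C5-C3-C1, which is the whole six-membered ring. C2 and C5 flank N6, C3 and C7 flank C1, and these four are methylene carbons, with the bonds C3-C5 and C2-C7 forming the two edges between the substituted ends. The neural network potential OrbMol v2 gave coordinates and energies. The drawing leaves several matters open. Where does the ester stand on the starting ring? What form does the ring reach when it leaves the chair? How deeply is the ring puckered at each point along the way? Does N6, bonded to C2, C5 and the amide carbonyl carbon, keep its geometry during the motion? What does the passage cost, and where does the end lie relative to the start? C4 on C1 is equatorial in the starting chair. A chair lies at the start and a boat-like form at the end. The potential approximates ωB97M-V/def2-TZVPD. The total pucker of the ring is 0.56 Å in the chair, 0.59 Å at the transition state and 0.74 Å in the boat-like form. The angle sum at N6 reads 359° at the saddle, against about 360° in the chair and about 360° in the boat-like form. The energies complete the account of the motion. The zero is the starting form, with gas-phase electronic energy. The passage out of the chair crosses a 7.9 kcal/mol barrier. The path was traced from one initial conformer. The end lies 4.6 kcal/mol above the start, and the boat-like form faces a return barrier of 3.3 kcal/mol. Other ways out of this chair, and the other chair, were not computed.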